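The moving part is a single bond between ring carbons, plus whatever hangs on its ends. The step, each time, is a turn about the bond between two aromatic rings, by way of the flat form. I am working through three cases today, and I want to read each drawing before I touch any energy. Behind both energies and geometries stands OrbMol v2, a neural network potential.

First up is `Clc1ccc(Cc2nn3c(s2)[n:5][c:6](-[c:1]2[c:3](Cl)cc(Cl)c[cH:4]2)[c:2]3[Br:8])cc1`, molecule A. Here C1 belongs to a dichlorophenyl ring and C6 to an imidazole ring fused to a thiadiazole, with a chlorobenzyl group out at the far end of the thiadiazole. The second chlorine of the phenyl ring sits para to C1, well away from the moving bond. Around C6-C1 of molecule A, N5 is bare, C2 bears a bromine, C4 bears a hydrogen and C3 bears a chlorine. At the top of the barrier C2 of molecule A faces C4 and N5 faces C3.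

Next is `O=c1c(-n2cccn2)n[c:16]([Cl:14])[c:15](-[c:13]2[c:10](F)cc(F)c[c:11]2[F:12])[n:9]1C1CCCCC1`, molecule B. C13 sits in a trifluorophenyl ring, and C15 sits in a pyrazinone ring with a carbonyl and a pyrazole substituent. The third fluorine lies para to C13, out of the way. Around C15-C13 of molecule B, C16 bears a chlorine, N9 bears a branched alkyl carbon, C10 bears a fluorine and C11 bears a fluorine. Going through the plane brings C16 of molecule B past C11 and N9 past C10.

Last comes `CCOC(=O)C1=C(C)N=C(C)/[C:17](=C(/O)OCC)[C@H]1[c:21]1c(C)o[n:22][c:20]1-[c:23]1[cH:19]ccc[c:24]1Cl`, molecule C. C23 sits in a chlorophenyl ring and C20 in an isoxazole with a methyl group. A nitrogen-containing ring, which holds C17 and an ethyl ester, is bonded to the isoxazole through C21. Of the four atoms beside the axis of molecule C, C21 bears a branched alkyl carbon, N22 is bare, C24 bears a chlorine and C19 bears a hydrogen. In the flat form of molecule C C21 lines up with C19, and N22 with C24.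

These molecules differ in more than the groups beside the axis. With all three drawings read, my question for the set is simple: how do the barriers rank?

Numbers mean gas-phase electronic energy, counted from the starting minimum. The search ended at a saddle point 5.8 kcal/mol above the start for molecule A. One starting conformer of each molecule was followed. At the top of the barrier the twist of one ring against the other of molecule A comes to 0°; it is about 60° in the starting form and about 60° in the final form. On the edge where C2 of molecule A faces C4, the closest contact at the top of the barrier is Br8···H4 at 2.51 Å. End minus start of molecule A comes to 0.2 kcal/mol, and the two count as level.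

The second search located a saddle point 34.1 kcal/mol above the start for molecule B. The twist about C15-C13 of molecule B is about 85° in the starting form, 4° at the top of the barrier and about 80° in the final form. Where C16 of molecule B passes C11, Cl14···F12 closes to 2.64 Å at the top of the barrier. End minus start of molecule B comes to 0.0 kcal/mol, and the two count as level.

The third climb tops out at a saddle point 12.3 kcal/mol above the start for molecule C. The twist of one ring against the other of molecule C moves from about 85° through 5° at the top of the barrier to about 85°. Where C21 of molecule C passes C19, C17···H19 closes to 2.39 Å at the top of the barrier. End minus start of molecule C is 0.7 kcal/mol, too little to call one the lower.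

Each molecule has a single located saddle point here, and more may exist. That leaves me three tops to compare, one per drawing. The potential was fitted to ωB97M-V with def2-TZVPD. Now for the answer to my question. The barriers rise in the order molecule A, molecule C, molecule B.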